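Let us start with what is drawn on the board. One partner is `C[CH:7]=[O:6]`: the carbonyl carbon C7 carries a methyl group and a hydrogen, and it is doubly bonded to O6. The other is `C=[C:4]1C[CH:2]1[OH:5]`, a ring of three carbons. C4 in that ring bears an exocyclic methylene group. C2, its ring neighbour, bears the hydroxyl group, oxygen O5 with hydrogen H5. The third ring carbon is a plain methylene.

The product is `C=[C:4](C[CH:2]=[O:5])[CH:7](C)[OH:6]`. Reading the two sides against each other, C7-C4 forms and O6-H5 forms, while C4-C2 breaks and O5-H5 breaks. C2-O5 rises to a double bond, and C7-O6 drops to a single bond. So the small ring opens, C2 ends as an aldehyde carbon, and C7 ends as a carbinol carbon. The reacting atoms H5, O5, C2, C4, C7 and O6 make up a ring of six atoms at the transition state.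

What would one expect from the structures alone? The forecaster reasoned that the ring bond between C4 and C2 supplies the electrons, helped by the methylene group on C4 and by O5 on C2. It expected the attack of C4 on C7 to begin the change, with C4-C2 stretching in response. The forecaster thought that H5 would move only once O6 had taken on alkoxide character. The path should therefore pass one saddle among the carbon events and then relax through a proton transfer, two stages around one transition state. The forecaster pictured the saddle midway through the reorganisation of the carbon skeleton. For the height, the forecaster argued that opening the small ring and the support from O5 would cut the cost, while it judged an uncatalysed aldehyde a poor electrophile.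

Now we walk the path. Two conventions before anything else: what follows is electronic energy at B3LYP-D3(BJ)/def2-SVP in the gas phase wherever nothing else is named, with each barrier counted from the complex of the two partners. Also, the bond orders are of Wiberg's kind, in the IAO basis and the charges are IAO charges.

We look at the top of the climb, and at all four bonds that form or break in the six-membered ring there: at 38% of the stretch of the path in which the bonds change the electronic energy at B3LYP-D3(BJ)/def2-SVP in the gas phase is 29.8 kcal/mol above the complex of the two partners, with C7-C4 at 2.03 Å (bond order 0.44), O6-H5 at 1.37 Å (0.29), C4-C2 at 1.73 Å (0.59), O5-H5 at 1.08 Å (0.57). For the saddle point the calculation arrives at a barrier in electronic energy above the complex of the two partners at B3LYP-D3(BJ)/def2-SVP in the gas phase that comes to 29.8 kcal/mol. On the same geometry we also have a barrier in electronic energy above the complex of the two partners at ωB97M-V/def2-TZVP//B3LYP-D3(BJ)/def2-SVP in the gas phase that comes to 35.9 kcal/mol. About the height, the blind forecast of 27.0 kcal/mol for the barrier in electronic energy above the complex of the two partners at B3LYP-D3(BJ)/def2-SVP in the gas phase was 2.8 kcal/mol too low.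

Where along the bond changes does this saddle sit? The blind forecast that the transition state would be central does not hold: judged by how far the bond changes have come, the transition state is early.

Next, the question of sequence between the two carbon-carbon bonds. The forecast that C7-C4 would change before C4-C2 along the path stays open: the calculation does not settle it.

How does the proton behave relative to the ring opening? In the calculation, along the path C4-C2 and O5-H5 change together. For the two bonds to H5, along the path O5-H5 and O6-H5 change together. As to the shape of the whole path, the blind forecast that the path would run in two stages does not hold: the path runs in one stage.

What remains is the product end, where we look at the new carbon-carbon bond, at where H5 has settled, and at the distance between the former ring neighbours: at 99% of the stretch of the path in which the bonds change the electronic energy at B3LYP-D3(BJ)/def2-SVP in the gas phase is 30.8 kcal/mol below the complex of the two partners, with C7-C4 at 1.55 Å (bond order 0.96), O6-H5 at 0.97 Å (0.78), C4-C2 at 2.24 Å (0.07), O5-H5 at 1.74 Å (0.09).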